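`CC(=O)OC[C:2]1=[C:7](C(F)(F)F)[CH2:3][N:4]=[N:8][CH2:6]1`

An acetoxymethyl group sits on C2 and a trifluoromethyl group on C7, and these two carbons carry the double bond of the ring in the step drawn as `CC(=O)OC[C:2]1=[C:7](C(F)(F)F)[CH2:3][N:4]=[N:8][CH2:6]1>>CC(=O)OC[C:2]([C:7](C(F)(F)F)=[CH2:3])=[CH2:6].[N:4]#[N:8]`. The acetoxymethyl group reaches the ring through its own methylene carbon, and the ester oxygen stands on that carbon. Next to the substituted carbons stand two ring methylene carbons: C3 is joined to C7 and to N4, and C6 is joined to C2 and to N8. N4 and N8 are linked by a double bond. The ring of the reactant has six members.

As drawn, from left to right, this step is a retro-Diels-Alder loss of dinitrogen from a 3,6-dihydropyridazine to a diene.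

The drawn structures show what has to change. C3-N4 and C6-N8 break, and N4 and N8 leave as `N#N`. C3-C7 rises to a double bond, and so does C2-C6, while C7-C2 drops to a single bond. The remaining fragment is `[CH2:6]=[C:2](COC(C)=O)[C:7](=[CH2:3])C(F)(F)F`, with the two substituents on its internal carbons C2 and C7 and with C3 and C6 as its methylene ends. No hydrogen moves.

The forecaster pictured the two carbon-nitrogen bonds breaking in a single concerted stage through one transition state, with no intermediate. It reasoned that dinitrogen would be a very stable fragment to lose and that the conjugated diene would add to the driving force. With so large a driving force the transition state should come early. The barrier was expected to be moderate. The two breaking bonds were thought to be electronically similar, and the forecaster thought that only the substituents on C2 and C7 would set them apart. It argued that the trifluoromethyl group would withdraw electron density and would make the C3-C7 side less willing to take on double-bond character. The forecaster concluded that C6-N8 would change slightly before C3-N4 for that reason.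

For the energies that enter from here on, unless something else is named, an energy here is an electronic energy at B3LYP-D3(BJ)/def2-SVP in the gas phase, and a barrier is counted from the minimum at the reactant end of the path. By bond order is meant the Wiberg bond order in the IAO basis, by charge the IAO charge.

What is there to see in the two bonds to nitrogen? At 2% of the stretch of the path in which the bonds change the electronic energy at B3LYP-D3(BJ)/def2-SVP in the gas phase is 2.9 kcal/mol above the minimum at the reactant end of the path, with C3-N4 at 1.56 Å (bond order 0.90), C6-N8 at 1.58 Å (0.89).

Where along the path does the transition state lie? The transition state comes at 29% of the stretch of the path in which the bonds change. The blind forecast that the transition state would be early holds: judged by how far the bond changes have come, the transition state is early.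

How high is that saddle point? The calculation gives a barrier of 10.0 kcal/mol in electronic energy above the minimum at the reactant end of the path at B3LYP-D3(BJ)/def2-SVP in the gas phase. Its counterpart is a barrier of 12.8 kcal/mol in electronic energy above the minimum at the reactant end of the path at ωB97M-V/def2-TZVP//B3LYP-D3(BJ)/def2-SVP in the gas phase. For the height, the blind forecast of 30.0 kcal/mol for the barrier in electronic energy above the minimum at the reactant end of the path at B3LYP-D3(BJ)/def2-SVP in the gas phase was 20.0 kcal/mol too high.

Do the two bonds to nitrogen change together or one after the other? C6-N8 and C3-N4 are about equally far along at the transition state. C6-N8 is half changed at 34% of the stretch of the path in which the bonds change, and C3-N4 is half changed at 37% of that stretch. Turning to the sequence, the blind forecast that C6-N8 would change before C3-N4 along the path stays open: the calculation does not settle it. The forecast that the path would run in one stage holds: the path has a single stage.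

What do the same two bonds look like beyond the saddle point? At 48% of the stretch of the path in which the bonds change the electronic energy at B3LYP-D3(BJ)/def2-SVP in the gas phase is 3.7 kcal/mol above the minimum at the reactant end of the path, with C3-N4 at 2.01 Å (bond order 0.31), C6-N8 at 2.06 Å (0.29). The point at 48% of that stretch is not the path's end: its energy stands 35.0 kcal/mol above the minimum at the product end of the path. The step shows a reaction energy in electronic energy between the minima at the two ends of the path at B3LYP-D3(BJ)/def2-SVP in the gas phase that comes to -31.3 kcal/mol. This step's reaction energy is better taken from ωB97M-V/def2-TZVP, which on the same geometries gives -36.6 kcal/mol.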